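Take `C[C:9]1(C)[S:6][CH:7]=[CH:1][CH:8]=[C:2]1C(F)(F)F>>C[C:9](C)=[C:2](C(F)(F)F)/[CH:8]=[CH:1]\[CH:7]=[S:6]` and the bookkeeping is short: S6-C9 is the bond drawn as breaking, and no bond is drawn as forming. Around the ring, double bonds change places. S6-C7 rises to a double bond, C9-C2 rises to a double bond and C8-C1 rises to a double bond, while C2-C8 drops to a single bond and C1-C7 drops to a single bond. The ring as drawn has six atoms, S6, C7, C1, C8, C2 and C9, with two methyl groups on C9 and a trifluoromethyl group on C2. The product is an open chain with sulfur at one end, doubly bonded to C7. As drawn, from left to right, this step is a six-electron ring opening of a 2H-thiopyran, in which the bond from sulfur to the saturated ring carbon breaks, to an open-chain thiocarbonyl compound with a cis middle double bond.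

Anyone planning around this ring has three questions. How high is the barrier to opening it? Where does the open chain lie against the ring? And how much do those numbers differ from level to level?

Energies are given in electronic energy at B3LYP-D3(BJ)/def2-SVP in the gas phase, unless something else is named, and a barrier is counted from the reactant at its lowest located minimum. The saddle point and the minima on both sides were optimised at B3LYP-D3(BJ)/def2-SVP, and every other level here is a single point on those geometries. Start with the level that found the structures: opening the ring takes a barrier of 24.8 kcal/mol in electronic energy above the reactant at its lowest located minimum at B3LYP-D3(BJ)/def2-SVP in the gas phase. Ring and open chain stand apart by a reaction energy of 19.1 kcal/mol in electronic energy between the separate, relaxed molecules of the two sides at B3LYP-D3(BJ)/def2-SVP in the gas phase.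

Now leave those geometries alone, keep the basis set, and change only the functional. The ring opening shows a barrier of 29.1 kcal/mol in electronic energy above the reactant at its lowest located minimum at PBE0-D3(BJ)/def2-SVP//B3LYP-D3(BJ)/def2-SVP in the gas phase. Between ring and open chain stands a reaction energy of 23.7 kcal/mol in electronic energy between the separate, relaxed molecules of the two sides at PBE0-D3(BJ)/def2-SVP//B3LYP-D3(BJ)/def2-SVP in the gas phase. Going from B3LYP-D3(BJ)/def2-SVP to PBE0-D3(BJ)/def2-SVP//B3LYP-D3(BJ)/def2-SVP, in electronic energy in the gas phase, raises the barrier, counted from the reactant at its lowest located minimum, by 4.3 kcal/mol.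

The next single point changes functional and basis set at once, again on those geometries. Here the ring opening shows a barrier of 30.6 kcal/mol in electronic energy above the reactant at its lowest located minimum at ωB97X-D/def2-TZVP//B3LYP-D3(BJ)/def2-SVP in the gas phase. Ring and open chain are separated by a reaction energy of 19.8 kcal/mol in electronic energy between the separate, relaxed molecules of the two sides at ωB97X-D/def2-TZVP//B3LYP-D3(BJ)/def2-SVP in the gas phase. Going from B3LYP-D3(BJ)/def2-SVP to ωB97X-D/def2-TZVP//B3LYP-D3(BJ)/def2-SVP, in electronic energy in the gas phase, raises the barrier, counted from the reactant at its lowest located minimum, by 5.8 kcal/mol.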